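On seeing the two structures, the forecaster thought of a ring closure in which both new bonds would form in one event. To fix the names: partner A is `[CH:5]#[N+:3][NH-:9]`, which bears N3, C5 and N9, and partner B is `O=[N+]([O-])/[CH:2]=[CH:8]/C1CC1`, which bears C2 and C8. As drawn, C5 and N9 are the two ends of a three-atom chain with N3 in the middle, and C2 and C8 are the two carbons of a double bond. C2 bears the nitro group. C8 bears the cyclopropyl ring. C5-C2 forms and N9-C8 forms, and the product `O=[N+]([O-])[C@@H:2]1[CH:5]=[N:3][NH:9][C@H:8]1C1CC1` holds a ring made of C2, C5, N3, N9 and C8.

What would have to be known to name a barrier from this alone? The forecaster reasoned that the nitro group should pull electron density out of the double bond, so that the empty orbital of the alkene would be concentrated on C8. It thought the cyclopropyl ring would be too mild a donor to overturn this. The filled orbital of the three-atom chain was expected to have its largest lobe on C5. The forecaster concluded that the natural pairing would join C5 to C8, whereas the path in question would be the mismatched one. That mismatch was expected to raise the barrier. Both molecules were nevertheless expected to be so reactive that the climb should stay within easy reach.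

And what would decide the two lengths? The forecaster argued that the nitro group should stabilise negative charge on C2, and that the cyclopropyl group should help partial positive character at C8. N9-C8 was therefore expected to be the shorter contact at the saddle point, and C5-C2 was expected to be the longer one. The forecaster reasoned that a low barrier and a strong release of energy on ring closure should place the transition state early.

Is there a saddle point of the kind assumed at all? In the calculation, the path has a single stage, and the optimised saddle point has a single imaginary frequency of 390i cm-1. The reacting atoms form a ring of five atoms there.

How far apart are the carbon ends? The optimised structure shows a C5-C2 distance of 2.33 Å at the transition state. On that carbon-carbon contact, the forecast of 2.40 Å for C5-C2 is 0.07 Å longer than the calculated value and counts as a hit.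

The nitrogen end is the next thing to ask about. Here the saddle point has an N9-C8 distance of 2.29 Å. The forecast of 2.20 Å for N9-C8 is 0.09 Å shorter than the calculated value and counts as a hit. For scale, the finished ring carries a C5-C2 distance of 1.51 Å at the product end of the path and an N9-C8 distance of 1.48 Å.

Lengths alone do not say how much bonding exists, and a second measure is needed. A word on definitions: the bond orders are of Wiberg's kind, in the IAO basis and the charges are IAO charges, at B3LYP-D3(BJ)/def2-SVP. By that measure, the bond order of C5-C2 at the transition state, 0.24, and that of N9-C8, 0.27, are about the same. The bonds that give up order can be asked about as well: the computed structure has a C5-N3 bond order of 2.17 at the transition state, a C2-C8 bond order of 1.54 and an N3-N9 bond order of 1.46. How evenly do all these changes run? The analysis returns a synchronicity of 0.94 at the transition state. Does charge pass between the molecules? It does, in that partner A has given up 0.09 e of charge at the transition state.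

Where on the path does the saddle point lie? In the calculation, the two forming bonds have made 26% of their change in bond order on average at the transition state. As to position, the blind forecast that the transition state would be early holds: the saddle point is early.

Only now does an energy make sense, and its conventions have to be fixed beforehand: the level is PBE0-D3(BJ)/def2-TZVP//B3LYP-D3(BJ)/def2-SVP in the gas phase and the energies are given in electronic energy, unless something else is named; a barrier is counted from the complex of the two partners. What does the ring closure release? Between its two ends the path has a reaction energy of -57.5 kcal/mol in electronic energy between the minima at the two ends of the path at PBE0-D3(BJ)/def2-TZVP//B3LYP-D3(BJ)/def2-SVP in the gas phase. What does it cost to bring each molecule into its shape at the saddle point? The decomposition says that the 11.8 kcal/mol of electronic energy to distort partner A, the 5.7 kcal/mol of electronic energy to distort partner B and the electronic interaction energy of -15.4 kcal/mol between them add up to the barrier of 2.1 kcal/mol in electronic energy above the separated molecules at B3LYP-D3(BJ)/def2-SVP in the gas phase. What remains is the climb itself, for which the computation yields a barrier of 10.2 kcal/mol in electronic energy above the complex of the two partners at PBE0-D3(BJ)/def2-TZVP//B3LYP-D3(BJ)/def2-SVP in the gas phase. For this height, the blind forecast of 13.0 kcal/mol for the barrier in electronic energy above the complex of the two partners at PBE0-D3(BJ)/def2-TZVP//B3LYP-D3(BJ)/def2-SVP in the gas phase lies 2.8 kcal/mol over the calculated value.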